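Start with what is attached to the reacting atoms, because that is what a synthetic chemist reads off the drawing. In `COCc1cccc([C:5]#[N+:1][S-:7])c1`, C5 carries a benzene ring, and that ring has a methoxymethyl group meta to C5. From the ring the chain runs in a straight line of bonding: C5, then N1, then S7, with S7 at the open end. C5-N1 is drawn as a triple bond, with a formal positive charge on N1 and a formal negative charge on S7. Neither N1 nor S7 carries a substituent of its own. The partner, `Cl[C:9]#[CH:2]`, is chloroacetylene, a two-carbon molecule with a triple bond between its carbons. C9 bears the chlorine and C2 bears the hydrogen, and nothing else is attached to either end.

The two molecules join end to end. A new bond forms between C5 and C2, and a second new bond forms between S7 and C9. No bond breaks, and every atom of both starting molecules stays in the product. C5-N1 and C2-C9, both triple as drawn at the start, are drawn as ring bonds at the end.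

The product, `COCc1cccc(-[c:5]2[n:1][s:7][c:9](Cl)[cH:2]2)c1`, is a neutral isothiazole, a five-membered ring with nitrogen and sulfur as neighbours. Going round it, the ring reads C5, N1, S7, C9, C2. The chlorine stays on C9, directly beside S7. The hydrogen stays on C2, the ring carbon between C9 and C5. The benzene ring stays on C5, directly beside N1, and its methoxymethyl group keeps its meta position, with none of its own bonds touched.

As drawn, this reaction is a 1,3-dipolar cycloaddition of a nitrile sulfide to an alkyne; a card of that class is counted over 41 such reactions that we have computed ourselves, each with a path that joins its two ends; all of them are computed here along the path that bonds the substituted carbon of the alkyne to the sulfur end of the dipole, and pair a nitrile sulfide with a terminal alkyne; the card was counted without this reaction, of which the same holds. At ωB97M-V/def2-TZVP//B3LYP-D3(BJ)/def2-SVP in the gas phase, all energies are electronic; a barrier counts from the separated molecules. On the card the middle eight tenths of the barriers run from 5.6 kcal/mol to 11.5 kcal/mol, around a median of 8.4 kcal/mol: that median is the estimate for this reaction. With each member left out in turn, the median of the others misses its barrier by 1.9 kcal/mol on the mean and comes within two kcal/mol for 44% of them. This reaction's calculated barrier is 12.3 kcal/mol. Against the card's middle eight tenths this barrier lies over the span's upper end. At 3.9 kcal/mol too low, the estimate's miss is larger than the card's mean error of 1.9 kcal/mol. At the saddle point, C5-C2: between 2.16 Å and 2.36 Å in eight of ten of the card's reactions, 2.24 Å in their median, which is the estimate, 2.32 Å in the calculation, 0.08 Å apart; S7-C9: between 2.71 Å and 3.32 Å in eight of ten of the card's reactions, 2.85 Å in their median, which is the estimate, 2.76 Å in the calculation, 0.09 Å apart. S7-C9 is the longer of the two forming bonds in the card's estimate and in the calculation alike. The saddle point is early, judged by how far the bond changes have come.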